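Start with the ring of six atoms in which the bonds change at the saddle point of this step, `COc1cccc([C:1]([S:9][CH2:4][CH:2]=[CH2:8])=[CH2:5])c1>>COc1cccc([C:1](=[S:9])[CH2:5][CH2:8][CH:2]=[CH2:4])c1`: C5, C1, S9, C4, C2 and C8. The shape of that ring is a boat.

Now read the reactant along its chain. C1 carries the benzene ring with its methoxy group, is double-bonded to the methylene end C5 and is single-bonded to S9. S9 goes on to C4, C4 to C2, and C2 is double-bonded to the terminal C8. What has to change to reach the product? C5-C8 forms and S9-C4 breaks. In the same step, C1-S9 rises to a double bond, C4-C2 rises to a double bond, C5-C1 drops to a single bond and C2-C8 drops to a single bond. As drawn, from left to right, this step is a Claisen-type [3,3]-sigmatropic rearrangement of an allyl vinyl or allyl aryl ether, sulfide or amine.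

So you have two questions. How high is the barrier, and how far does its number differ from level to level? The saddle point and the minima on both sides were optimised at B3LYP-D3(BJ)/def2-SVP, and every other level here is a single point on those structures.

The setting, unless another is named: electronic energy, B3LYP-D3(BJ)/def2-SVP, the gas phase, with a barrier measured from the reactant at its lowest located minimum. The calculation gives a 24.3 kcal/mol barrier in electronic energy above the reactant at its lowest located minimum at B3LYP-D3(BJ)/def2-SVP in the gas phase. And the step as a whole? It comes with a reaction energy of -5.7 kcal/mol in electronic energy between the reactant and the product, each at its lowest located minimum at B3LYP-D3(BJ)/def2-SVP in the gas phase.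

Take the other levels one functional after another, beginning with B3LYP-D3(BJ)/6-31G(d). Here you get a 23.6 kcal/mol barrier in electronic energy above the reactant at its lowest located minimum at B3LYP-D3(BJ)/6-31G(d)//B3LYP-D3(BJ)/def2-SVP in the gas phase. The step as a whole comes out with a reaction energy of -6.3 kcal/mol in electronic energy between the reactant and the product, each at its lowest located minimum at B3LYP-D3(BJ)/6-31G(d)//B3LYP-D3(BJ)/def2-SVP in the gas phase. What is the shift? Set against B3LYP-D3(BJ)/def2-SVP, B3LYP-D3(BJ)/6-31G(d)//B3LYP-D3(BJ)/def2-SVP moves the barrier, counted from the reactant at its lowest located minimum, by 0.7 kcal/mol: the two values count as about the same; both barriers are in electronic energy in the gas phase.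

Next comes B3LYP-D3(BJ)/def2-TZVP. The saddle point now stands at a 25.5 kcal/mol barrier in electronic energy above the reactant at its lowest located minimum at B3LYP-D3(BJ)/def2-TZVP//B3LYP-D3(BJ)/def2-SVP in the gas phase. For the whole step, you read a reaction energy of -2.9 kcal/mol in electronic energy between the reactant and the product, each at its lowest located minimum at B3LYP-D3(BJ)/def2-TZVP//B3LYP-D3(BJ)/def2-SVP in the gas phase. Set against B3LYP-D3(BJ)/def2-SVP, B3LYP-D3(BJ)/def2-TZVP//B3LYP-D3(BJ)/def2-SVP raises the barrier, counted from the reactant at its lowest located minimum, by 1.2 kcal/mol; both barriers are in electronic energy in the gas phase.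

Turn now to M06-2X/6-311+G(d,p). This one gives a 29.3 kcal/mol barrier in electronic energy above the reactant at its lowest located minimum at M06-2X/6-311+G(d,p)//B3LYP-D3(BJ)/def2-SVP in the gas phase. Its partner for the whole step is a reaction energy of -3.5 kcal/mol in electronic energy between the reactant and the product, each at its lowest located minimum at M06-2X/6-311+G(d,p)//B3LYP-D3(BJ)/def2-SVP in the gas phase. And the shift? Set against B3LYP-D3(BJ)/def2-SVP, M06-2X/6-311+G(d,p)//B3LYP-D3(BJ)/def2-SVP raises the barrier, counted from the reactant at its lowest located minimum, by 5.0 kcal/mol; both barriers are in electronic energy in the gas phase.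

Then take M06-2X/def2-TZVP. You find a 30.3 kcal/mol barrier in electronic energy above the reactant at its lowest located minimum at M06-2X/def2-TZVP//B3LYP-D3(BJ)/def2-SVP in the gas phase. Beside it stands a reaction energy of -2.2 kcal/mol in electronic energy between the reactant and the product, each at its lowest located minimum at M06-2X/def2-TZVP//B3LYP-D3(BJ)/def2-SVP in the gas phase. Set against B3LYP-D3(BJ)/def2-SVP, M06-2X/def2-TZVP//B3LYP-D3(BJ)/def2-SVP raises the barrier, counted from the reactant at its lowest located minimum, by 6.0 kcal/mol; both barriers are in electronic energy in the gas phase.

One level remains, ωB97M-V/def2-TZVP. What does it give for the saddle point? You have a 32.2 kcal/mol barrier in electronic energy above the reactant at its lowest located minimum at ωB97M-V/def2-TZVP//B3LYP-D3(BJ)/def2-SVP in the gas phase. For the whole step, the calculation has a reaction energy of -2.4 kcal/mol in electronic energy between the reactant and the product, each at its lowest located minimum at ωB97M-V/def2-TZVP//B3LYP-D3(BJ)/def2-SVP in the gas phase. Set against B3LYP-D3(BJ)/def2-SVP, ωB97M-V/def2-TZVP//B3LYP-D3(BJ)/def2-SVP raises the barrier, counted from the reactant at its lowest located minimum, by 7.9 kcal/mol; both barriers are in electronic energy in the gas phase.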